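I start from the drawing: `CO/[CH:1]=[CH:7]/[CH:9]=[CH2:6].c1cc(C[CH:2]=[O:4])ccn1>>CO[C@H:1]1[CH:7]=[CH:9][CH2:6][C@H:2](Cc2ccncc2)[O:4]1`.

The forecaster reasoned that the methoxy group on C1 would push electron density along the chain to C6. It thought that C6 would be the nucleophilic end and that the carbonyl carbon C2 would be the electrophilic end.

The step drawn here, read from left to right, is a hetero-Diels-Alder reaction of a diene with a heterodienophile.

Partner A is `[CH2:6]=[CH:9]/[CH:7]=[CH:1]/OC`, which bears C1, C6, C7 and C9, and partner B is `[O:4]=[CH:2]Cc1ccncc1`, which bears C2 and O4.

I read the atoms one by one. C1 carries the methoxy group. C6 is the methylene end of the chain. C2 is the aldehyde carbon, and O4 is its oxygen. The methylene group on C2 links it to the pyridine ring. Two bonds form, C6-C2 and C1-O4, and a six-membered ring closes. C9-C7 rises to a double bond. C2-O4 drops to a single bond, and so do C6-C9 and C7-C1. That is my map of the step, and I commit to it.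

The forecaster expected C6-C2 to lead and to be well along at the saddle point. It reasoned that C1-O4 would form much later and stay long there, because the methoxy oxygen would stabilise the positive charge developing at C1. The forecaster judged that the aldehyde would be only weakly activated through its saturated carbon. It expected no help from a catalyst, and it argued that an entropic penalty would come on top of the electronic cost of the barrier. The forecaster concluded that one advanced bond and one hardly started bond would average out to a central transition state.

Now the saddle point itself. The calculation locates it with a single imaginary frequency of 494i cm-1. The path has a single stage.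

I take the carbon-carbon link now. The optimised structure has C6-C2 measuring 2.00 Å at the transition state. The forecast of 2.05 Å for C6-C2 came out 0.05 Å too long, which counts as a hit.

Then the carbon-oxygen contact, which stands at C1-O4 measuring 2.19 Å. The forecast of 2.55 Å for C1-O4 came out 0.36 Å too long.

For scale, I look at the finished ring. The path ends with C6-C2 measuring 1.53 Å at the product end of the path and C1-O4 measuring 1.41 Å.

How far have the bonds come? The bond orders are of Wiberg's kind, in the IAO basis and the charges are IAO charges, at B3LYP-D3(BJ)/def2-SVP. For the two new bonds I find a bond order of 0.50 for C6-C2 at the transition state and a bond order of 0.23 for C1-O4. C6-C2 stands at 50% of its change in bond order, and C1-O4 stands at 24% of its change in bond order. On average the two forming bonds stand at 37% of their change in bond order. The blind forecast that the transition state would be central does not hold: the saddle point is early.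

I note the sequence next. Along the path C1-O4 lags behind C6-C2. The motion over the saddle point tells the same thing in its own terms: C6-C2 makes up 85% of the stretching of the two forming bonds in the imaginary mode.

What of the old bonds at this point? In the carbonyl group I find a bond order of 1.45 for C2-O4 at the transition state. Along the chain I find a bond order of 1.46 for C9-C7, a bond order of 1.37 for C6-C9 and a bond order of 1.38 for C7-C1.

Where does the charge go? Partner A has given up 0.30 e of charge at the transition state, and partner B has taken up 0.30 e of charge at the transition state. The oxygen O4 shows -0.38 e on O4 at the reactant end of the path and -0.52 e on O4 at the transition state.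

Which orbital pair sits closer? The gap from the HOMO of partner B to the LUMO of partner A at B3LYP-D3(BJ)/def2-SVP, 6.4 eV, is larger than the gap from the HOMO of partner A to the LUMO of partner B at B3LYP-D3(BJ)/def2-SVP, 4.6 eV.

Now the energies. Energies are given in free energy (harmonic, 1 M) at ωB97M-V/def2-TZVP//B3LYP-D3(BJ)/def2-SVP in the gas phase and a barrier is counted from the separated molecules, unless something else is named. The step as a whole comes to a -16.9 kcal/mol reaction energy in free energy (harmonic, 1 M) between the separate, relaxed molecules of the two sides at ωB97M-V/def2-TZVP//B3LYP-D3(BJ)/def2-SVP in the gas phase.

Then the climb, and I split it. The electronic distortion energy of partner A at B3LYP-D3(BJ)/def2-SVP in the gas phase, 26.1 kcal/mol, is larger than that of partner B, 16.1 kcal/mol. Against that stands an electronic interaction energy of -31.3 kcal/mol between the two distorted partners at the transition state at B3LYP-D3(BJ)/def2-SVP in the gas phase. The 26.1 kcal/mol of electronic energy to distort partner A, the 16.1 kcal/mol of electronic energy to distort partner B and the electronic interaction energy of -31.3 kcal/mol between them add up to the barrier of 10.9 kcal/mol in electronic energy above the separated molecules at B3LYP-D3(BJ)/def2-SVP in the gas phase.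

One figure remains. For the free energy I land on a barrier that comes to 30.0 kcal/mol in free energy (harmonic, 1 M) above the separated molecules at ωB97M-V/def2-TZVP//B3LYP-D3(BJ)/def2-SVP in the gas phase. The blind forecast of 28.0 kcal/mol for the barrier in free energy (harmonic, 1 M) above the separated molecules at ωB97M-V/def2-TZVP//B3LYP-D3(BJ)/def2-SVP in the gas phase came out 2.0 kcal/mol too low, which counts as a hit.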